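`c1cncc([C:4](c2cccnc2)=[O+:2][O-:3])c1.[NH3:7]`

The bonds to be made are C4-N7 and O3-H7, and the bond to be broken is N7-H7, in the reaction `c1cncc([C:4](c2cccnc2)=[O+:2][O-:3])c1.[NH3:7]>>c1cncc([C:4](c2cccnc2)([O:2][OH:3])[NH2:7])c1`. The step drawn here, read from left to right, is an addition of an N-H bond across a carbonyl oxide. On the left stand two separate molecules. The first, `[O-:3][O+:2]=[C:4](c1cccnc1)c1cccnc1`, has the carbon C4 at its centre, and C4 has three neighbours: O2 and one carbon of each of two pyridine rings. Each ring has six members, one of them a nitrogen, and is joined to C4 through a ring carbon meta to that nitrogen. C4 is double-bonded to O2, which carries a formal positive charge. O2 is singly bonded to the terminal oxygen O3, which carries a formal negative charge and has O2 as its sole neighbour. The second molecule, `[NH3:7]`, is ammonia: a neutral nitrogen N7 bearing three hydrogens, one of them H7. On the right stands a single molecule, `[NH2:7][C:4]([O:2][OH:3])(c1cccnc1)c1cccnc1`. The new bond C4-N7 gives C4 an amino group, and N7 now bears two hydrogens. H7 passes from N7 to O3, where the new bond O3-H7 ends the oxygen chain. C4-O2 drops to a single bond, and the formal charges on O2 and O3 are gone. O2 and O3 now make up a hydroperoxy group, bound to C4 through O2. C4 has four neighbours on this side, all joined by single bonds: N7, O2 and the two ring carbons. By reaction energy is meant the difference between the separate, relaxed molecules of the two sides; one set of geometries, optimised at B3LYP-D3(BJ)/def2-SVP, serves both levels; the comparison is of electronic energies in the gas phase. From B3LYP-D3(BJ)/def2-SVP to B3LYP-D3(BJ)/def2-TZVP this step's reaction energy goes from -40.7 kcal/mol to -32.6 kcal/mol, a shift of +8.1 kcal/mol. Over 41 counted steps of this class, the shift has a median of +8.1 kcal/mol, eight of ten from +7.1 kcal/mol to +9.2 kcal/mol; among those counted, this step lies inside that span. With a further step of this class in hand, the estimate of the reaction energy at B3LYP-D3(BJ)/def2-TZVP is the value at B3LYP-D3(BJ)/def2-SVP plus 8.1 kcal/mol, give or take 1.1 kcal/mol (how far that span reaches from its median); that margin is on the change of level alone. On this step -40.7 kcal/mol plus 8.1 kcal/mol gives -32.6 kcal/mol, which is the value computed at B3LYP-D3(BJ)/def2-TZVP to the tenth; without the median shift the two values lie 8.1 kcal/mol apart. For steps much like this one the more reliable ωB97M-V/def2-TZVP puts the reaction energy about 11 kcal/mol lower than B3LYP-D3(BJ)/def2-TZVP does, which would make it about -44 kcal/mol for this step.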